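The ring of atoms in which the bonds change is where I start, and the drawing gives it: `F[C:5]([CH:6]=[CH2:4])=[CH2:8].c1cncc(C[CH:7]=[O:2])c1>>F[C:5]1=[CH:6][CH2:4][C@@H:7](Cc2cccnc2)[O:2][CH2:8]1`. On the left stand two molecules. One is a diene with C4 and C8 as its two methylene ends and a fluorine on C5. The other is an aldehyde whose carbon, C7, carries a methylene link to a pyridine ring. Two bonds must form, C4-C7 and C8-O2. In the same step C7-O2 drops to a single bond, as do C4-C6 and C5-C8, while C6-C5 rises to a double bond. At the saddle point the reacting atoms C4, C6, C5, C8, O2 and C7 form a ring of six atoms, and the shape is exo. The product is a ring of five carbons and one oxygen, with the fluorine still on C5 and the pyridine side chain on C7. As drawn, from left to right, this step is a hetero-Diels-Alder reaction of a diene with a heterodienophile.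

The saddle point and the minima on both sides were optimised at B3LYP-D3(BJ)/def2-SVP, in gas phase. Four other levels are single points on those geometries. When a paper hands me a barrier, I look for the level printed beside it. How far does the number differ from one level to another for this saddle point? How high is the barrier at each of them? What does the finished ring come to at each?

Unless something else is named, barriers are counted from the separated molecules and given in electronic energy, in the gas phase, at B3LYP-D3(BJ)/def2-SVP. Take the shifts one at a time. With B3LYP-D3(BJ)/def2-SVP as the reference, B3LYP/6-31G(d)//B3LYP-D3(BJ)/def2-SVP gives a barrier, counted from the separated molecules, that is 7.5 kcal/mol higher, in electronic energy in the gas phase. Within the same family of levels, with B3LYP-D3(BJ)/def2-SVP as the reference, B3LYP-D3(BJ)/def2-TZVP//B3LYP-D3(BJ)/def2-SVP gives a barrier, counted from the separated molecules, that is 3.6 kcal/mol higher, in electronic energy in the gas phase. Two levels with other names remain. The first of them is this one: with B3LYP-D3(BJ)/def2-SVP as the reference, M06-2X/6-311+G(d,p)//B3LYP-D3(BJ)/def2-SVP gives a barrier, counted from the separated molecules, that is 4.6 kcal/mol higher, in electronic energy in the gas phase. For the last of the four, with B3LYP-D3(BJ)/def2-SVP as the reference, ωB97X-D/6-311+G(d,p)//B3LYP-D3(BJ)/def2-SVP gives a barrier, counted from the separated molecules, that is 4.9 kcal/mol higher, in electronic energy in the gas phase.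

Now the barriers themselves, in the same order, with the geometry's own level in front. With the saddle point and the minima on both sides kept as optimised at B3LYP-D3(BJ)/def2-SVP, the barrier in electronic energy above the separated molecules in the gas phase comes to 21.8 kcal/mol at B3LYP-D3(BJ)/def2-SVP, 29.3 kcal/mol at B3LYP/6-31G(d), 25.4 kcal/mol at B3LYP-D3(BJ)/def2-TZVP, 26.4 kcal/mol at M06-2X/6-311+G(d,p) and 26.7 kcal/mol at ωB97X-D/6-311+G(d,p).

The finished ring gets the same treatment, in the same order. Between the starting molecules and the ring, the calculation has a reaction energy of -27.0 kcal/mol between the separate, relaxed molecules of the two sides, in electronic energy at B3LYP-D3(BJ)/def2-SVP in the gas phase. Beside it stands a reaction energy of -20.3 kcal/mol between the separate, relaxed molecules of the two sides, in electronic energy at B3LYP/6-31G(d)//B3LYP-D3(BJ)/def2-SVP in the gas phase. Next comes a reaction energy of -20.2 kcal/mol between the separate, relaxed molecules of the two sides, in electronic energy at B3LYP-D3(BJ)/def2-TZVP//B3LYP-D3(BJ)/def2-SVP in the gas phase. The two remaining entries are a reaction energy of -28.6 kcal/mol between the separate, relaxed molecules of the two sides, in electronic energy at M06-2X/6-311+G(d,p)//B3LYP-D3(BJ)/def2-SVP in the gas phase and a reaction energy of -27.4 kcal/mol between the separate, relaxed molecules of the two sides, in electronic energy at ωB97X-D/6-311+G(d,p)//B3LYP-D3(BJ)/def2-SVP in the gas phase.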